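What do these two molecules do to each other, atom by atom, and which groups sit at the atoms involved?

Let's take it patiently, starting with the groups on and next to the reacting atoms in `O=[C:6]=[CH2:5].CC(F)=[C:3]=[O:9]>>C/C(F)=[C:3]1/[CH2:5][C:6](=O)[O:9]1`. As drawn, from left to right, this step is a [2+2] cycloaddition of two ketenes to a 4-alkylidene beta-lactone (the diketene type). One molecule, `O=[C:6]=[CH2:5]`, is the parent ketene: C5 is a methylene end bearing two hydrogens, and C6 is its central carbon. The other molecule, `CC(F)=[C:3]=[O:9]`, is a substituted ketene: C3 is its central carbon, O9 is its oxygen, and the carbon next to C3 bears a methyl group and a fluorine. The product side holds one molecule, `C/C(F)=[C:3]1/[CH2:5][C:6](=O)[O:9]1`, with a four-membered ring made of C3, C5, C6 and O9. Two bonds are new there. C5-C3 forms between the methylene end of one ketene and the central carbon of the other. C6-O9 forms between the central carbon of the parent ketene and the oxygen of the substituted one. C5-C6 drops to a single bond. C3-O9 drops to a single bond as well.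

A single level serves throughout, B3LYP-D3(BJ)/def2-SVP in the gas phase, for geometries and harmonic frequencies too; each reaction energy is the difference between the separate, relaxed molecules of the two sides: what the product side has, less what the reactant side has; the class is one in which two molecules become one; free energies are for ideal gases at 298.15 K, each species at 1 atm. This step's reaction energy: -41.0 kcal/mol in electronic energy, -23.8 kcal/mol in free energy; the correction is +17.2 kcal/mol. By itself the entropy term is +13.6 kcal/mol: of two molecules' translation and rotation only one molecule's is left in the product; the remaining +3.6 kcal/mol of the correction comes from zero-point energy and thermal enthalpy. Over 22,021 computed steps of every class in which two molecules become one (up to 28 non-hydrogen atoms), +18.1 kcal/mol is the median correction, and from +16.1 kcal/mol to +19.7 kcal/mol lie four in five; a step of an unknown class can go by this: add 18.1 kcal/mol to its electronic reaction energy, give or take 2.0 kcal/mol. The margin is too narrow for some kinds of joining, though, whose correction is only about 15 kcal/mol. In this class by itself 134 steps are counted: a median correction of +17.4 kcal/mol, with four in five from +16.9 kcal/mol to +18.1 kcal/mol; this step's own correction lies inside that range. The class's rule gives a further step's reaction energy in free energy as its electronic reaction energy plus 17.4 kcal/mol, give or take 0.7 kcal/mol, as far as that range reaches from the median; the two margins come from how far the corrections scatter; the error of the level itself is in neither. The coarser rule, worked on this step, gives -22.9 kcal/mol where the calculation has -23.8 kcal/mol: 0.9 kcal/mol apart, inside the coarser rule's margin of 2.0 kcal/mol. By the class's rule the estimate is -41.0 kcal/mol plus 17.4 kcal/mol, or -23.6 kcal/mol: a gap of 0.2 kcal/mol to the computed -23.8 kcal/mol, inside that rule's margin of 0.7 kcal/mol; here the class's rule comes nearer.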